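`C[CH:4]=O.CO/C(C)=[N:1]\[H]`

Notes to self: one saddle point, several levels. C4 is the aldehyde carbon of `C[CH:4]=O`; it carries a methyl group, the carbonyl oxygen and H4. N1 in `[H]/[N:1]=C(/C)OC` carries H1 and is double-bonded to a carbon that bears a methyl group and a methoxy group. The two hydrogens that leave therefore sit directly on the two atoms that have to join. The whole step is `C[CH:4]=O.CO/C(C)=[N:1]\[H]>>CO/C(C)=[N:1]/[C:4](C)=O.[H][H]`. Reading one side against the other: N1-C4 forms, H1-H4 forms, C4-H4 breaks, N1-H1 breaks. The products are `CO/C(C)=[N:1]/[C:4](C)=O` and `[H][H]`. At the saddle point the reacting atoms form a ring of four atoms: N1, C4, H4 and H1.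

The saddle point and the minima on both sides were optimised at B3LYP-D3(BJ)/def2-SVP, and every other level here is a single point on those geometries. Open questions: how high is this saddle point, how far does that number differ from level to level, and what is the reaction energy at each level?

Energies are given in electronic energy at B3LYP-D3(BJ)/def2-SVP in the gas phase, unless something else is named, and a barrier is counted from the separated molecules. For the step as drawn, the calculation gives a barrier of 56.7 kcal/mol in electronic energy above the separated molecules at B3LYP-D3(BJ)/def2-SVP in the gas phase. The balance of the step comes out as a reaction energy of -4.1 kcal/mol in electronic energy between the separate, relaxed molecules of the two sides at B3LYP-D3(BJ)/def2-SVP in the gas phase.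

Now the level that keeps the same basis set. Its single point gives a barrier of 61.9 kcal/mol in electronic energy above the separated molecules at B3LYP/def2-SVP//B3LYP-D3(BJ)/def2-SVP in the gas phase. Set against B3LYP-D3(BJ)/def2-SVP, B3LYP/def2-SVP//B3LYP-D3(BJ)/def2-SVP raises the barrier, counted from the separated molecules, by 5.1 kcal/mol, both in electronic energy in the gas phase. The balance of the step is a reaction energy of -1.3 kcal/mol in electronic energy between the separate, relaxed molecules of the two sides at B3LYP/def2-SVP//B3LYP-D3(BJ)/def2-SVP in the gas phase.

Two levels remain, and they share another basis set. Taking the Minnesota one up front, the saddle point stands at a barrier of 67.3 kcal/mol in electronic energy above the separated molecules at M06-2X/def2-TZVP//B3LYP-D3(BJ)/def2-SVP in the gas phase. Set against B3LYP-D3(BJ)/def2-SVP, M06-2X/def2-TZVP//B3LYP-D3(BJ)/def2-SVP raises the barrier, counted from the separated molecules, by 10.6 kcal/mol, both in electronic energy in the gas phase. For the two sides, the same single points have a reaction energy of -1.6 kcal/mol in electronic energy between the separate, relaxed molecules of the two sides at M06-2X/def2-TZVP//B3LYP-D3(BJ)/def2-SVP in the gas phase.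

Last level on my list: here the saddle point stands at a barrier of 66.8 kcal/mol in electronic energy above the separated molecules at ωB97M-V/def2-TZVP//B3LYP-D3(BJ)/def2-SVP in the gas phase. Set against B3LYP-D3(BJ)/def2-SVP, ωB97M-V/def2-TZVP//B3LYP-D3(BJ)/def2-SVP raises the barrier, counted from the separated molecules, by 10.1 kcal/mol, both in electronic energy in the gas phase. For the two sides, the single points have a reaction energy of -0.8 kcal/mol in electronic energy between the separate, relaxed molecules of the two sides at ωB97M-V/def2-TZVP//B3LYP-D3(BJ)/def2-SVP in the gas phase.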